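Which bonds have to be made and broken in `CC(=O)[N-:3][N+:7](C)=[CH2:2].COC(=O)[CH:5]=[CH2:9]>>COC(=O)[C@@H:5]1[CH2:2][N:7](C)[N:3](C(C)=O)[CH2:9]1`?

As drawn, from left to right, this step is a 1,3-dipolar cycloaddition of an azomethine imine to an alkene.

Two bonds form: C2-C5 and N3-C9. The bonds that give way are double bonds, and each keeps a single bond: C2-N7 drops to a single bond, and C5-C9 drops to a single bond.

What does the azomethine imine bring to these changes? It offers a chain of three atoms, C2, N7 and N3. C2 is a methylene end, double-bonded to N7. N7 carries a methyl group and the formal positive charge. N3, bonded directly to N7, carries the formal negative charge and an acetyl group, joined through its carbonyl carbon.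

What does the alkene bring? It offers two carbons, C5 and C9. C9 is a bare methylene end. C5 bears one hydrogen and the methyl ester group, joined through the ester's carbonyl carbon.

Which end meets which? The methylene end C2 of the azomethine imine meets C5, the alkene carbon with the ester group. N3, with its acetyl group, meets the methylene end C9. The transition state of this step is exo, with the ester's carbonyl group s-cis to the C5-C9 double bond.

What is new in the product? A five-membered ring closes through C5, C2, N7, N3 and C9, with its two nitrogens bonded to each other. Both nitrogens are now formally neutral, and C5 is a stereocentre, drawn with a single configuration and bearing the ester group and its hydrogen.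

Electronic energies in the gas phase, barriers from the complex of the two partners; both levels on geometries from B3LYP-D3(BJ)/def2-SVP. From the separated molecules this step's barrier at B3LYP-D3(BJ)/def2-SVP reads 0.9 kcal/mol; they first bind to a complex 2.9 kcal/mol below them, and from that complex the barriers here are counted. One caution: in a basis of this size each partner borrows the other's basis functions once the two are close, which lowers the complex and the transition state by a few kcal/mol against the separated molecules (basis-set superposition). The barrier of this step: 3.8 kcal/mol at B3LYP-D3(BJ)/def2-SVP; 6.8 kcal/mol at ωB97M-V/def2-TZVP; the move, +3.0 kcal/mol. That move has a median of +3.7 kcal/mol in its class (133 steps computed alike) and runs from +2.5 kcal/mol to +4.4 kcal/mol in eight of ten: this step lies inside that span. In eight of ten or more of these steps the class's median, added to the barrier at B3LYP-D3(BJ)/def2-SVP, gave the barrier at ωB97M-V/def2-TZVP to within 1.2 kcal/mol: on a next step of the class computed alike allow for that much. For this step the sum is 7.5 kcal/mol and the barrier at ωB97M-V/def2-TZVP 6.8 kcal/mol: 0.7 kcal/mol apart, within the allowance; taken as it is, the barrier at B3LYP-D3(BJ)/def2-SVP misses that at ωB97M-V/def2-TZVP by 3.0 kcal/mol; this step is itself among the 133 steps counted.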